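Exam question: how high is the barrier of the ring closure drawn below, and how far does that number differ from level to level?

In the step `O=[N+]([O-])c1cccc([C:6]#[N+:1][N-:4][C:5](C(F)(F)F)=[CH2:3])c1>>O=[N+]([O-])c1cccc([C:6]2=[N:1][N:4]=[C:5](C(F)(F)F)[CH2:3]2)c1`, C6 carries an aryl ring with a nitro group at its meta position, C5 carries the trifluoromethyl group, and C3 is a methylene end. On the left, the chain runs from C6 through N1, N4 and C5 to C3, with a formal positive charge on N1 and a formal negative charge on N4. On the right those charges are gone. C6-C3 is a new bond, so a five-membered ring closes. C5-C3 drops to a single bond and N4-C5 rises to a double bond, while C6-N1, drawn triple on the left, is drawn double on the right.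

The step drawn here, read from left to right, is a 1,5-electrocyclisation of an N-vinyl nitrile imine.

The saddle point and the minima on both sides were optimised at B3LYP-D3(BJ)/def2-SVP in gas phase. Two questions are open. How high does the saddle point stand above the reactant, and what energy separates the ring from the open chain? Each has one answer per level. What follows is electronic energy at B3LYP-D3(BJ)/def2-SVP in the gas phase, with each barrier counted from the reactant at its lowest located minimum, wherever nothing else is named.

The ring closure has a 20.0 kcal/mol barrier at B3LYP-D3(BJ)/def2-SVP in the gas phase, in electronic energy, above the reactant at its lowest located minimum. For the whole step the calculation arrives at a reaction energy of -37.3 kcal/mol at B3LYP-D3(BJ)/def2-SVP in the gas phase, in electronic energy, between the reactant and the product, each at its lowest located minimum.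

Every other level is a single point on those same structures. What do the two levels with the smallest names in the series, sharing one basis set, return? The first of them brings a 19.0 kcal/mol barrier at B3LYP/6-31G(d)//B3LYP-D3(BJ)/def2-SVP in the gas phase, in electronic energy, above the reactant at its lowest located minimum. Beside it stands a reaction energy of -40.0 kcal/mol at B3LYP/6-31G(d)//B3LYP-D3(BJ)/def2-SVP in the gas phase, in electronic energy, between the reactant and the product, each at its lowest located minimum. The second of the pair has a 17.7 kcal/mol barrier at B3LYP-D3(BJ)/6-31G(d)//B3LYP-D3(BJ)/def2-SVP in the gas phase, in electronic energy, above the reactant at its lowest located minimum. For the whole step it has a reaction energy of -41.4 kcal/mol at B3LYP-D3(BJ)/6-31G(d)//B3LYP-D3(BJ)/def2-SVP in the gas phase, in electronic energy, between the reactant and the product, each at its lowest located minimum. From B3LYP-D3(BJ)/def2-SVP to B3LYP-D3(BJ)/6-31G(d)//B3LYP-D3(BJ)/def2-SVP the barrier, counted from the reactant at its lowest located minimum, falls by 2.3 kcal/mol; both barriers are in electronic energy in the gas phase.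

Three levels remain, and each brings another functional and another basis set. What does the first of these return? The ring closure there has a 19.1 kcal/mol barrier at M06-2X/6-311+G(d,p)//B3LYP-D3(BJ)/def2-SVP in the gas phase, in electronic energy, above the reactant at its lowest located minimum. The whole step has a reaction energy of -44.7 kcal/mol at M06-2X/6-311+G(d,p)//B3LYP-D3(BJ)/def2-SVP in the gas phase, in electronic energy, between the reactant and the product, each at its lowest located minimum. From B3LYP-D3(BJ)/def2-SVP to M06-2X/6-311+G(d,p)//B3LYP-D3(BJ)/def2-SVP the barrier, counted from the reactant at its lowest located minimum, moves by 0.9 kcal/mol: the two values count as about the same; both barriers are in electronic energy in the gas phase.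

The last two levels share one basis set. One of them yields a 17.3 kcal/mol barrier at ωB97X-D/def2-TZVP//B3LYP-D3(BJ)/def2-SVP in the gas phase, in electronic energy, above the reactant at its lowest located minimum. Its figure for the whole step is a reaction energy of -47.1 kcal/mol at ωB97X-D/def2-TZVP//B3LYP-D3(BJ)/def2-SVP in the gas phase, in electronic energy, between the reactant and the product, each at its lowest located minimum. From B3LYP-D3(BJ)/def2-SVP to ωB97X-D/def2-TZVP//B3LYP-D3(BJ)/def2-SVP the barrier, counted from the reactant at its lowest located minimum, falls by 2.7 kcal/mol; both barriers are in electronic energy in the gas phase.

The other yields a 15.1 kcal/mol barrier at ωB97M-V/def2-TZVP//B3LYP-D3(BJ)/def2-SVP in the gas phase, in electronic energy, above the reactant at its lowest located minimum. Its figure for the whole step is a reaction energy of -49.7 kcal/mol at ωB97M-V/def2-TZVP//B3LYP-D3(BJ)/def2-SVP in the gas phase, in electronic energy, between the reactant and the product, each at its lowest located minimum. From B3LYP-D3(BJ)/def2-SVP to ωB97M-V/def2-TZVP//B3LYP-D3(BJ)/def2-SVP the barrier, counted from the reactant at its lowest located minimum, falls by 4.9 kcal/mol; both barriers are in electronic energy in the gas phase.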